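Question: starting from `C=C[CH2:1][CH2:6][O:5][C:7](C)=[O:8]`, how does the step to `C=CC=C` and `CC(=O)O` run, how high is its barrier, and what does its transition state look like?

The forecaster thought at once of a cyclic elimination in which all bond changes would fall into one transition state. The drawn structures set the frame. O8 is the carbonyl oxygen of the acetate group, H1 sits on C1, and C1 carries the vinyl group. C6 is the methylene carbon bonded to the ester oxygen O5. H1-O8 forms, H1-C1 breaks and C6-O5 breaks. C1-C6 and O5-C7 each rise to a double bond, and C7-O8 drops to a single bond. The reacting atoms H1, C1, C6, O5, C7 and O8 form a ring of six atoms at the transition state.

For the barrier, the forecaster reasoned from the allylic position of C1. It reasoned that the growing double bond would be conjugated with the vinyl group, so that the transition state should already enjoy part of the stabilisation of the diene. The forecaster judged the methyl group on C7 to be without much influence. The barrier was expected to come mainly from the reorganisation of the bonds within the cycle, and the allylic hydrogen should soften it.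

For the geometry, the forecaster pictured the C6-O5 bond as stretched well beyond its normal length. The hydrogen was expected near the midpoint of its transfer from C1 to O8. The forecaster argued that bond making and bond breaking would both be about midway, and it reasoned that the energy difference between the two sides would give no strong push to either end. The transition state should therefore be central.

Now the calculation, beginning with the geometry. On the side of the hydrogen, the optimised structures have an H1-C1 distance of 1.10 Å at the reactant end of the path and an H1-C1 distance of 1.36 Å at the transition state. The partner bond to oxygen shows an H1-O8 distance of 1.27 Å, on its way to an H1-O8 distance of 0.98 Å at the product end of the path. For this distance, the blind forecast of 1.30 Å for H1-O8 at the transition state came out 0.03 Å too long, which counts as a hit. The bond to the leaving group goes from a C6-O5 distance of 1.43 Å at the reactant end of the path to a C6-O5 distance of 1.89 Å at the transition state. The forecast of 2.05 Å for C6-O5 came out 0.16 Å too long.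

The motion at the saddle point is described by a single imaginary frequency of 1530i cm-1. Within that mode, of the stretching of the three forming and breaking bonds in the imaginary mode, H1-C1 makes up 50%, and of the stretching of the three forming and breaking bonds in the imaginary mode, H1-O8 makes up 49%. For the remaining bond, of the stretching of the three forming and breaking bonds in the imaginary mode, C6-O5 makes up 1%.

How far have the bonds come? A word on definitions: charges are IAO charges and bond orders are Wiberg bond orders in the IAO basis, at B3LYP-D3(BJ)/def2-SVP. The saddle point carries an H1-O8 bond order of 0.40 at the transition state, an H1-C1 bond order of 0.42 and a C6-O5 bond order of 0.45. In the acetate part the computed values are an O5-C7 bond order of 1.44 and a C7-O8 bond order of 1.43, and the carbon backbone has a C1-C6 bond order of 1.30. Counted as progress, on average the three forming and breaking bonds stand at 52% of their change in bond order. The path runs in one stage. On the place of the saddle point along the path, the blind forecast that the transition state would be central holds: the saddle point is central.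

The hydrogen in flight bears a charge of 0.14 e on H1 at the reactant end of the path and a charge of 0.29 e on H1 at the transition state.

What remains is the energy. By convention, energies are given in electronic energy at ωB97M-V/def2-TZVP//B3LYP-D3(BJ)/def2-SVP in the gas phase, unless something else is named, and a barrier is counted from the reactant at its lowest located minimum. Between the two sides the calculation finds a reaction energy of 14.0 kcal/mol in electronic energy between the separate, relaxed molecules of the two sides at ωB97M-V/def2-TZVP//B3LYP-D3(BJ)/def2-SVP in the gas phase. The climb to the six-membered saddle point comes out as a 49.9 kcal/mol barrier in electronic energy above the reactant at its lowest located minimum at ωB97M-V/def2-TZVP//B3LYP-D3(BJ)/def2-SVP in the gas phase. Against that number, the blind forecast of 44.0 kcal/mol for the barrier in electronic energy above the reactant at its lowest located minimum at ωB97M-V/def2-TZVP//B3LYP-D3(BJ)/def2-SVP in the gas phase came out 5.9 kcal/mol too low.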